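`C[SiH:6](C)[CH2:1][C:9](c1cccc(Br)c1)=[O:7]`

What sits on the reacting atoms? Si6 carries two methyl groups and one hydrogen. Si6 is bonded to C1, a methylene carbon. C1 is bonded to C9, the carbonyl carbon. C9 carries O7 and a benzene ring with a bromine in the meta position. I write the step down: `C[SiH:6](C)[CH2:1][C:9](c1cccc(Br)c1)=[O:7]>>C[SiH:6](C)[O:7][C:9](c1cccc(Br)c1)=[CH2:1]`. As drawn, from left to right, this step is a 1,3-shift of a silyl group from carbon to oxygen. I commit to the bookkeeping. Si6-O7 forms. Si6-C1 breaks. C1-C9 rises to a double bond. C9-O7 drops to a single bond.

What would someone expect from the structures alone? The forecaster reasoned that a silicon-oxygen bond should be much stronger than a silicon-carbon bond. It reasoned, mistakenly, that a carbon-carbon pi bond conjugated with the ring should repay the lost carbonyl pi bond, which is the stronger of the two and is only partly repaid. It concluded that the step should run downhill. For the climb, the forecaster pictured silicon bridging C1 and O7 in one concerted move. It argued that the cost should lie in that bridged arrangement and in the partial loss of carbonyl pi bonding.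

I need an energy now. Barriers are counted from the reactant at its lowest located minimum; unless something else is named they are given in electronic energy, in the gas phase, at ωB97M-V/def2-TZVP//B3LYP-D3(BJ)/def2-SVP. I start with the bare climb. The calculation gives a barrier of 29.6 kcal/mol in electronic energy above the reactant at its lowest located minimum at ωB97M-V/def2-TZVP//B3LYP-D3(BJ)/def2-SVP in the gas phase. The blind forecast of 29.0 kcal/mol for the barrier in electronic energy above the reactant at its lowest located minimum at ωB97M-V/def2-TZVP//B3LYP-D3(BJ)/def2-SVP in the gas phase came out 0.6 kcal/mol too low, which counts as a hit.

Now I change the kind of energy, one move at a time. Zero-point energy comes first, and I write down a barrier of 28.6 kcal/mol in electronic energy with zero-point energy above the reactant at its lowest located minimum at ωB97M-V/def2-TZVP//B3LYP-D3(BJ)/def2-SVP in the gas phase. Enthalpy is next, and I have a barrier of 28.2 kcal/mol in enthalpy above the reactant at its lowest located minimum at ωB97M-V/def2-TZVP//B3LYP-D3(BJ)/def2-SVP in the gas phase. Free energy comes next, and I note a barrier of 29.6 kcal/mol in free energy (harmonic, 1 atm) above the reactant at its lowest located minimum at ωB97M-V/def2-TZVP//B3LYP-D3(BJ)/def2-SVP in the gas phase. Then I treat the low modes after Grimme, which leaves a barrier of 29.2 kcal/mol in free energy (low modes after Grimme, 1 atm) above the reactant at its lowest located minimum at ωB97M-V/def2-TZVP//B3LYP-D3(BJ)/def2-SVP in the gas phase. The standard state is the last thing I change. The standard state of a free energy for a dissolved species is the reference concentration to which that free energy is referred. With the harmonic treatment I now have a barrier of 29.6 kcal/mol in free energy (harmonic, 1 M) above the reactant at its lowest located minimum at ωB97M-V/def2-TZVP//B3LYP-D3(BJ)/def2-SVP in the gas phase. With the low modes after Grimme I have a barrier of 29.2 kcal/mol in free energy (low modes after Grimme, 1 M) above the reactant at its lowest located minimum at ωB97M-V/def2-TZVP//B3LYP-D3(BJ)/def2-SVP in the gas phase.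

Now I hold the structures still and ask about the level of theory. With the saddle point and the minima on both sides kept as optimised at B3LYP-D3(BJ)/def2-SVP, the barrier in electronic energy above the reactant at its lowest located minimum in the gas phase comes to 32.8 kcal/mol at B3LYP-D3(BJ)/def2-SVP, 30.3 kcal/mol at M06-2X/def2-TZVP, 31.8 kcal/mol at PBE0-D3(BJ)/def2-SVP and 29.6 kcal/mol at ωB97M-V/def2-TZVP. I take one shift from that set. Going from B3LYP-D3(BJ)/def2-SVP to M06-2X/def2-TZVP//B3LYP-D3(BJ)/def2-SVP, in electronic energy in the gas phase, lowers the barrier, counted from the reactant at its lowest located minimum, by 2.5 kcal/mol.

Solvent models come last. I go through them one by one. Going from the gas phase to a conductor-like polarizable continuum model of toluene at B3LYP-D3(BJ)/def2-SVP, in electronic energy, moves the barrier, counted from the reactant at its lowest located minimum, by 0.6 kcal/mol, which counts as about the same. Next, going from the gas phase to the SMD (solvation model based on density) continuum model of toluene at B3LYP-D3(BJ)/def2-SVP, in electronic energy, moves the barrier, counted from the reactant at its lowest located minimum, by 0.6 kcal/mol, which counts as about the same. Then going from the gas phase to a conductor-like polarizable continuum model of acetonitrile at B3LYP-D3(BJ)/def2-SVP, in electronic energy, raises the barrier, counted from the reactant at its lowest located minimum, by 1.1 kcal/mol. Last, going from the gas phase to the SMD (solvation model based on density) continuum model of acetonitrile at B3LYP-D3(BJ)/def2-SVP, in electronic energy, moves the barrier, counted from the reactant at its lowest located minimum, by 0.9 kcal/mol, which counts as about the same.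

Where does the step lead? The path has a -10.1 kcal/mol reaction energy in electronic energy between the minima at the two ends of the path at ωB97M-V/def2-TZVP//B3LYP-D3(BJ)/def2-SVP in the gas phase. I also record a -7.5 kcal/mol reaction energy in electronic energy between the minima at the two ends of the path at B3LYP-D3(BJ)/def2-SVP in the gas phase. The calculation adds a -8.7 kcal/mol reaction energy in electronic energy between the separate, relaxed molecules of the two sides at ωB97M-V/def2-TZVP//B3LYP-D3(BJ)/def2-SVP in the gas phase. The blind forecast of -20.0 kcal/mol for the reaction energy in electronic energy between the separate, relaxed molecules of the two sides at ωB97M-V/def2-TZVP//B3LYP-D3(BJ)/def2-SVP in the gas phase came out 11.3 kcal/mol too low.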